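Student: In `C[S@@+:5]([CH2-:1])[CH2:8][CH2:7]c1ncco1>>C[S:5][CH3:1].c1coc([CH:7]=[CH2:8])n1`, which bonds change, and how high is the climb?

Tutor: The forecaster thought that C1 would be a strong base sitting close to H7 on C7. It reasoned that the positive sulfur S5 would hold this carbanion carbon within reach of that hydrogen. It reasoned that a five-membered cyclic arrangement of S5, C1, H7, C7 and C8 should let C1 pull H7 off C7 and stretch C8-S5 in the same motion. The forecaster expected the oxazole ring on C7 to make H7 more acidic. The forecaster reasoned that the proton should therefore start to move readily. The forecaster expected the new double bond between C7 and C8 to be conjugated with the ring, which should lower the energy of the transition state. The forecaster concluded that the step should run strongly downhill with the proton transfer in the lead, so the transition state should come early. It expected H7 to stay fairly close to C7 at that point, and it expected C8-S5 to be stretched but some way from broken.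

Now let us turn to what the drawing itself fixes. S5 carries a positive charge and three carbons: a methyl group, C1 with its negative charge, and C8. C8 is joined to C7, and C7 bears H7 and the oxazole ring. H7 must leave C7 for C1 and C8-S5 must break, so S5 departs in a neutral sulfide while C7 and C8 end up as the alkene.

As drawn, from left to right, this step is an alpha',beta elimination of a free sulfonium ylide over five centres, the ylide carbon taking the beta hydrogen, giving an alkene and a sulfide.

We can take the lengths one bond at a time, beginning with the bond that H7 must leave. The optimised structure has an H7-C7 distance of 1.11 Å at the reactant end of the path and then an H7-C7 distance of 1.26 Å at the transition state. The forecast of 1.35 Å for H7-C7 is 0.09 Å longer than the calculated value and counts as a hit.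

Next comes the bond to sulfur, the one that frees the sulfide. The calculation has a C8-S5 distance of 1.96 Å at the reactant end of the path and then a C8-S5 distance of 2.14 Å at the transition state. The forecast of 2.25 Å for C8-S5 is 0.11 Å longer than the calculated value and counts as a hit.

The hydrogen's new partner is C1, so that contact is the third one to inspect. Here the path runs from an H7-C1 distance of 1.63 Å at the transition state to an H7-C1 distance of 1.10 Å at the product end of the path. H7-C7 at the transition state, 1.26 Å, is shorter than H7-C1, 1.63 Å.

What moves as the system crosses the top? The transition state has a single imaginary frequency of 671i cm-1. Of the stretching of the three forming and breaking bonds in the imaginary mode, H7-C1 makes up 66%. Of the stretching of the three forming and breaking bonds in the imaginary mode, H7-C7 makes up 33%. Of the stretching of the three forming and breaking bonds in the imaginary mode, C8-S5 makes up 1%.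

Now for the energy of reaching that arrangement. Energies are given in electronic energy with zero-point energy at M06-2X/def2-TZVP//B3LYP-D3(BJ)/def2-SVP in the gas phase and a barrier is counted from the reactant at its lowest located minimum, unless something else is named. I will give the climb for each method in turn, and you can read them side by side. With the saddle point and the minima on both sides kept as optimised at B3LYP-D3(BJ)/def2-SVP, the barrier in electronic energy with zero-point energy above the reactant at its lowest located minimum in the gas phase comes to 2.6 kcal/mol at B3LYP-D3(BJ)/def2-SVP, 5.9 kcal/mol at B3LYP-D3(BJ)/def2-TZVP, 5.4 kcal/mol at PBE0-D3(BJ)/def2-TZVP, 5.6 kcal/mol at ωB97X-D/6-311+G(d,p) and 8.5 kcal/mol at M06-2X/def2-TZVP. The blind forecast of 18.0 kcal/mol for the barrier in electronic energy with zero-point energy above the reactant at its lowest located minimum at M06-2X/def2-TZVP//B3LYP-D3(BJ)/def2-SVP in the gas phase lies 9.5 kcal/mol over the calculated value.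

One question remains: how are the bond changes spaced along the path, and how far has each come at the top? The charges are IAO charges and the bond orders are of Wiberg's kind, in the IAO basis, at B3LYP-D3(BJ)/def2-SVP. The path runs in one stage. Along the path H7-C7 and H7-C1 change together, and at the transition state, H7-C7 and H7-C1 are about equally far along. Along the path C8-S5 lags behind H7-C7, and along the path C8-S5 lags behind H7-C1.

Let us put numbers on those statements. The forming bond shows a bond order of 0.32 for H7-C1 at the transition state. The two bonds that break show a bond order of 0.60 for H7-C7 and a bond order of 0.57 for C8-S5. Each of these can also be read as a share of the change that bond makes over the whole path. H7-C1 stands at 32% of its change in bond order. H7-C7 stands at 33% of its change in bond order. C8-S5 stands at 19% of its change in bond order. On average the three forming and breaking bonds stand at 28% of their change in bond order. The blind forecast that the transition state would be early holds: this is an early transition state.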